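`O=[C:5]=[CH:2]F.C1CC1[CH:4]=[O:3]`

Which bonds have to be made and which broken, at C2, C4, C5 and O3, across `O=[C:5]=[CH:2]F.C1CC1[CH:4]=[O:3]>>O=[C:5]1[C@H:2](F)[C@H:4](C2CC2)[O:3]1`?

The step drawn here, read from left to right, is a [2+2] cycloaddition of a ketene with a carbonyl compound to a beta-lactone.

What are the molecules on each side? On the left stands fluoroketene, `O=[C:5]=[CH:2]F`, with C5 as its central carbon, doubly bonded to an oxygen and to C2, which carries the fluorine and a hydrogen. Beside it stands cyclopropanecarbaldehyde, `[O:3]=[CH:4]C1CC1`, whose carbonyl group is made up of C4 and O3, with C4 bearing a hydrogen and the cyclopropyl ring. On the right stands one molecule, `O=C1O[C@@H](C2CC2)[C@H]1F`.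

Which bonds are new, and which are gone? C2-C4 forms and C5-O3 forms. Nothing is lost outright: C2-C5 drops to a single bond, and C4-O3 drops to a single bond.

What does the product ring contain? C5, C2, C4 and O3 make a four-membered ring, with C5 as its carbonyl carbon. C2 and C4 are drawn as stereocentres, each with a defined configuration.

One set of geometries, optimised at B3LYP-D3(BJ)/def2-SVP, serves both levels; a reaction energy is the difference between the separate, relaxed molecules of the two sides; all energies are electronic energies in the gas phase.

From B3LYP/def2-SVP to B3LYP-D3(BJ)/def2-SVP this step's reaction energy goes from -37.2 kcal/mol to -41.6 kcal/mol; the shift is -4.4 kcal/mol.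

For this class (383 counted steps), the median shift is -5.6 kcal/mol and eight of ten fall between -7.2 kcal/mol and -4.3 kcal/mol; among those counted, this step lies inside that span.

As to a further step of the class, the reaction energy at B3LYP-D3(BJ)/def2-SVP is estimated as the one at B3LYP/def2-SVP less 5.6 kcal/mol, allowing 1.6 kcal/mol, that span's farthest reach from its median; that margin is on the change of level alone.

Worked on this step, -37.2 kcal/mol less 5.6 kcal/mol makes -42.8 kcal/mol; at B3LYP-D3(BJ)/def2-SVP the calculation gives -41.6 kcal/mol; the difference, 1.2 kcal/mol, is inside the margin.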